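Let us take this case from the drawings alone, and you can follow every atom with me. One partner is `N#C[c:6]1[cH:4][cH:3]o[cH:5]1`, a ring of five atoms made of one oxygen and four carbons. C3 and C5 are the two carbons bonded to the ring oxygen. C6 carries the cyano group and is bonded to C5; C4 bears only hydrogen and links C3 to C6. The other partner is `N/C(=[O+]\[B-](F)(F)F)[CH:1]=[CH2:9]`. Its methylene end is C9, and C1 is bonded to the carbon that holds the amino group and the oxygen bound to the trifluoroborate unit.

What has to happen to reach `N#C[C:6]1=[CH:4][C@H:3]2O[C@@H:5]1[C@@H:1](/C(N)=[O+]/[B-](F)(F)F)[CH2:9]2`? C3-C9 forms and C5-C1 forms, and the oxygen ends up as a bridge between C3 and C5. In the drawings C3-C4 drops to a single bond, C6-C5 drops to a single bond, C9-C1 drops to a single bond, and C4-C6 rises to a double bond. At the transition state the reacting atoms form a ring of six atoms, and the arrangement is endo, with the amide carbonyl group s-cis to the reacting C9-C1 double bond and with boron anti.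

Look at the two ends. C5 has the cyano-bearing C6 as its neighbour, while C3 has the plain C4. C9 is a terminal carbon, while C1 carries the whole amide group. That leaves you three questions. Where on the path does the transition state lie? How high is it? Do the two new bonds change in one motion, or one after the other?

Two conventions are needed now. For the energies, barriers are counted from the complex of the two partners; unless something else is named they are given in electronic energy, in the gas phase, at B3LYP-D3(BJ)/def2-SVP. For the bonding, charges are IAO charges and bond orders are Wiberg bond orders in the IAO basis.

Now walk along the path to the top of the energy profile and look at the two gaps between the partners: at 50% of the stretch of the path in which the bonds change the electronic energy at B3LYP-D3(BJ)/def2-SVP in the gas phase is 25.6 kcal/mol above the complex of the two partners, with C3-C9 at 1.82 Å (bond order 0.63), C5-C1 at 2.55 Å (0.24). Is that the saddle point itself? Yes: the transition state comes at 50% of the stretch of the path in which the bonds change. The height of the step comes out as a barrier in electronic energy above the complex of the two partners at B3LYP-D3(BJ)/def2-SVP in the gas phase that comes to 25.6 kcal/mol. On the same geometries, the second method yields a barrier in electronic energy above the complex of the two partners at ωB97M-V/def2-TZVP//B3LYP-D3(BJ)/def2-SVP in the gas phase that comes to 28.9 kcal/mol.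

Next, go on toward the product end and watch the same two carbon-carbon contacts again: at 98% of the stretch of the path in which the bonds change the electronic energy at B3LYP-D3(BJ)/def2-SVP in the gas phase is 11.0 kcal/mol above the complex of the two partners, with C3-C9 at 1.57 Å (bond order 0.94), C5-C1 at 1.77 Å (0.82).

You have both sets of lengths and bond orders before you. What, then, of the sequence of the two new bonds? In the calculation, along the path C5-C1 lags behind C3-C9.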